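`CCC[C:8]#[N+:3][N-:2][C:1](OC)=[O:7]`

A propyl group sits on C8 and a methoxy group on C1 in this reaction: `CCC[C:8]#[N+:3][N-:2][C:1](OC)=[O:7]>>CCC[c:8]1[n:3][n:2][c:1](OC)[o:7]1`

The step drawn here, read from left to right, is a ring closure of an N-acyl nitrile imine to a 1,3,4-oxadiazole.

The ring closes through the carbonyl oxygen of the alkoxycarbonyl group on nitrogen, not through that group's alkoxy oxygen.

What is the reactant? It is an open chain of the labelled atoms C8, N3, N2, C1 and O7. C8 stands in a triple bond to N3, which bears a formal positive charge. N2 bears a formal negative charge and is bonded to both N3 and C1. C1 is double-bonded to O7.

What is the product? `CCC[c:8]1[n:3][n:2][c:1](OC)[o:7]1` is a five-membered ring that bears no formal charge. It holds the two nitrogens N2 and N3 side by side between the carbons C1 and C8, and O7 bridges those two carbons.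

Which bonds change? C8-O7 forms and closes the ring. C1-O7 drops to a single bond. N2-C1 rises to a double bond. C8-N3, a triple bond in the reactant, drops to a double bond.

The barriers told here are electronic energies, all at B3LYP-D3(BJ)/def2-SVP; every structure stays as optimised in the gas phase; a solvent model changes the energy alone; a barrier is counted from the reactant at its lowest located minimum.

This step's barrier stands at 12.2 kcal/mol in the gas phase and at 12.7 kcal/mol in a conductor-like polarizable continuum model of toluene: a change of +0.5 kcal/mol.

In the class as counted, 134 steps, eight of ten shifts lie from +0.3 kcal/mol to +1.0 kcal/mol, around a median of +0.8 kcal/mol; this step is one of the counted; it lies within that span.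

For a further step that belongs to this class, the estimate of the barrier in the conductor-like model of toluene is the value in the gas phase plus 0.8 kcal/mol; the margin that goes with the estimate is 0.5 kcal/mol (so far does the span reach from its median); no error of a continuum model is in that margin, only the spread of the shift; with 0.5 kcal/mol of margin on 0.8 kcal/mol, eight cases of ten share the sign of the shift, while its size runs from +0.3 kcal/mol to +1.0 kcal/mol.

This step's barrier by the rule is 12.2 kcal/mol plus 0.8 kcal/mol, which is 13.0 kcal/mol, and the calculation in the conductor-like model of toluene has 12.7 kcal/mol, and that leaves 0.3 kcal/mol, inside the margin; with nothing added the gap would be 0.5 kcal/mol.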